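The question is which bonds change in the step `C/[CH:5]=[CH:9]\[CH2:1][O:4]/[CH:2]=[CH:6]/C1CCCC1>>C[C@H:5]([CH:9]=[CH2:1])[C@H:6](C1CCCC1)[CH:2]=[O:4]` and how high the barrier of that step comes out.

The reactant is an allyl vinyl ether with O4 between its two unsaturated arms. On one side O4 is bonded to C2, which carries one hydrogen and is joined by a double bond to C6. C6 bears the cyclopentyl group, and this double bond is drawn trans. On the other side O4 is bonded to the methylene carbon C1, which is attached to C9, and C9 is joined by a double bond to C5. C5 bears the methyl group, and this double bond is drawn cis. Read along the chain, the atoms run C5, C9, C1, O4, C2, C6, so the two carbons at the ends of the chain are the two that carry a substituent.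

In the product C5 and C6 are bonded to each other. C5 holds the methyl group and a vinyl group made of C9 and C1, while C6 holds the cyclopentyl group and an aldehyde group made of C2 and O4. Setting the two drawings side by side gives the changes. C6-C5 forms, and the two substituted ends of the chain become neighbours. O4-C1 breaks, which parts the oxygen from the methylene carbon. C2-O4 rises to a double bond, and C1-C9 rises to a double bond. C6-C2 drops to a single bond, and C9-C5 drops to a single bond. Every atom of the chain therefore carries a changing bond. C5 and C6 each hold four different groups in the product, so the product has two stereocentres. At the saddle point the reacting atoms form a ring of six atoms, in a boat shape.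

Energies are electronic, at B3LYP-D3(BJ)/def2-SVP; the barrier is counted from the minimum at the reactant end of the path; each number in a solvent rests on single points at the gas-phase geometries and is set against the gas phase; 0.5 kcal/mol or less counts as about the same. The calculation gives this step a barrier of 31.2 kcal/mol in the gas phase. The conductor-like model lowers the barrier by 1.7 kcal/mol in acetonitrile and lowers it by 0.9 kcal/mol in toluene. SMD lowers the barrier by 0.8 kcal/mol in acetonitrile and lowers it by 0.2 kcal/mol in toluene: the second counts as about the same as in the gas phase. Between the conductor-like model and SMD the barrier differs most for acetonitrile: by 0.9 kcal/mol, SMD's being the higher. Charges are IAO charges. The labelled atoms are the chain atoms C5, C9, C1, O4, C2 and C6 as drawn in the reactant, and the bonds changing at them are C6-C5, O4-C1, C2-O4, C1-C9, C6-C2 and C9-C5. The labelled atoms bear 0.20 e more charge, whatever its sign, at the transition state than at the reactant end of the path. Of every 100 steps computed alike whose labelled atoms bear over 0.10 e more charge, signs aside, at the transition state, acetonitrile in the conductor-like model lowers the barrier in 73, leaves it about the same in 20 and raises it in 7: this step is one of the 73 with the lower barrier; in SMD acetonitrile lowers this step's barrier.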